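`CO/[CH:9]=[CH:8]/[CH:4]=[CH:6]/C.C[CH:5]=[O:2]>>CO[C@@H:9]1[CH:8]=[CH:4][C@H:6](C)[C@H:5](C)[O:2]1`

`C/[CH:6]=[CH:4]/[CH:8]=[CH:9]/CO.C[CH:5]=[O:2]>>C[C@H:6]1[CH:4]=[CH:8][C@@H:9](CO)[O:2][C@H:5]1C`

One class holds both reactions shown: taken from left to right as drawn, either one is a hetero-Diels-Alder reaction of a diene with a heterodienophile.

One change between the two drawings: the group on C9 is methoxy in the methoxy member and hydroxymethyl in the hydroxymethyl member. Left-hand side, for each member: two molecules, an open-chain diene with double bonds C8-C9 and C6-C4, and acetaldehyde with its carbonyl bond C5-O2. Right-hand side: one molecule, a ring of six atoms running C9, C8, C4, C6, C5, O2. The right-hand side has two bonds that the left-hand side lacks: C6-C5 is a new bond, and C9-O2 is a new bond that closes the ring. Three double bonds are gone. C8-C9 drops to a single bond. C6-C4 drops to a single bond. C5-O2 drops to a single bond. Meanwhile C4-C8 rises to a double bond.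

The changed group sits directly on C9, an atom whose bonds change, on each side. On the left, C9 is a diene end, double-bonded to C8; on the right, it is a ring atom bonded to O2. In the methoxy member, the group's oxygen is attached to C9, so the product's C9 bears two oxygens. In the hydroxymethyl member, the group's carbon is attached to C9, and its hydroxyl oxygen stands one atom out from C9.

A difference of 1.0 kcal/mol or less is too close to call; above that, the lower reaction energy is the more negative or less positive one; the four reaction energies are electronic energies, computed for the gas phase; either member's reaction energy is a difference between the separate, relaxed molecules of the two sides: right-hand side less left-hand side; the structures of reactants and products were optimised once, at B3LYP-D3(BJ)/def2-SVP, and both levels use them.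

The methoxy member has a reaction energy of -26.7 kcal/mol at M06-2X/def2-TZVP, the hydroxymethyl member one of -28.6 kcal/mol: a difference of 1.9 kcal/mol, and the hydroxymethyl member lies lower.

At ωB97M-V/def2-TZVP the methoxy member shows a reaction energy of -27.0 kcal/mol, the hydroxymethyl member one of -28.5 kcal/mol; the hydroxymethyl member's reaction energy is the lower of the two, by 1.5 kcal/mol.

On paper, the hydroxymethyl member's reaction forwards and the methoxy member's backwards add up to an exchange, whose energy is the hydroxymethyl member's reaction energy less the methoxy member's.

As the level changes, the methoxy member's reaction energy shifts by -0.3 kcal/mol, the hydroxymethyl member's by +0.1 kcal/mol: the difference goes from -1.9 kcal/mol to -1.5 kcal/mol, a change of 0.4 kcal/mol.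

The count for this class covers 527 pairs built from 530 reactions: a reaction energy shifts by 0.7 kcal/mol in the median, a difference by 0.2 kcal/mol (sizes only); eight in ten differences change by 0.5 kcal/mol at most; ranking is possible at M06-2X/def2-TZVP for 373 pairs: at ωB97M-V/def2-TZVP the ranking comes out the same in 354, opposite in none, too close to call in 19; that count includes this pair.

In the case of one more pair from this class, the difference at M06-2X/def2-TZVP serves as the estimate at ωB97M-V/def2-TZVP, to within 0.5 kcal/mol eight times out of ten; of the 373 ranked pairs the ranking survives in 354; for a single reaction energy the median shift is 0.7 kcal/mol, two times the difference's 0.2 kcal/mol or more; what is measured is the change of level, not the error of either level.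

Held against that rule, this pair's difference changes by 0.4 kcal/mol, within the rule's 0.5 kcal/mol; and the hydroxymethyl member keeps the lower reaction energy from M06-2X/def2-TZVP to ωB97M-V/def2-TZVP.

How often such an estimate holds was counted on some computed cases of the class; for further cases it may hold less often.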